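`CCO/[C:9]([C:7](CC)=[O:4])=[C:2](\C)[O:3][C:6](C)=O>>CCO/[C:9](=[C:7](\CC)[O:4][C:6](C)=O)[C:2](C)=[O:3]`

`CC[C:7](=[O:4])/[C:9](C(F)(F)F)=[C:2](/C)[O:3][C:6](C)=O>>CC/[C:7]([O:4][C:6](C)=O)=[C:9](\C(F)(F)F)[C:2](C)=[O:3]`

The pair shown is made of two reactions of a single class: from left to right as drawn, a 1,5-shift of an acyl group between the two oxygens of an enol ester of a 1,3-dicarbonyl compound each time.

The two structures differ at a single position: C9 carries an ethoxy group in the ethoxy member and a trifluoromethyl group in the trifluoromethyl member. On the left-hand side of each reaction, C9 is doubly bonded to C2, which also bears a methyl group and O3. O3 carries the acetyl group, whose carbonyl carbon is C6. C9 is singly bonded to C7, a ketone carbon that bears an ethyl group and is doubly bonded to O4. On the right-hand side, the acetyl group is on O4, and C2 is a ketone carbon with O3 as its carbonyl oxygen. In both members, O4-C6 is the new bond and O3-C6 is lost. C7-C9 rises to a double bond, C9-C2 drops to a single bond, C2-O3 rises to a double bond, and O4-C7 drops to a single bond. The changed group stands on C9 on both sides of each reaction, and C9 is itself an atom whose bonds change. The group is next to C2 and C7, the two atoms bonded to C9. O3 and O4 are reached from C9 through C2 and C7 respectively, and C6 is reached through O3 on the left-hand side and through O4 on the right-hand side.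

The four reaction energies are electronic energies, computed for the gas phase; the structures of reactants and products were optimised once, at B3LYP-D3(BJ)/def2-SVP, and both levels use them; either member's reaction energy is a difference between the reactant and the product, each at its lowest located minimum: right-hand side less left-hand side; two reaction energies within 1.0 kcal/mol of each other are too close to call; otherwise the more negative one is named as the lower.

The reaction energies at B3LYP-D3(BJ)/def2-SVP are 0.1 kcal/mol (the ethoxy member) and 1.2 kcal/mol (the trifluoromethyl member): a difference of 1.1 kcal/mol, and the ethoxy member lies lower.

At ωB97M-V/def2-TZVP, 0.6 kcal/mol is computed as the reaction energy of the ethoxy member, 0.1 kcal/mol as that of the trifluoromethyl member: too close to call, the difference being 0.5 kcal/mol.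

On paper, the trifluoromethyl member's reaction forwards and the ethoxy member's backwards add up to an exchange, whose energy is the trifluoromethyl member's reaction energy less the ethoxy member's.

On going from B3LYP-D3(BJ)/def2-SVP to ωB97M-V/def2-TZVP the reaction energy of the ethoxy member shifts by +0.5 kcal/mol, the one of the trifluoromethyl member by -1.1 kcal/mol; the difference between the two changes by 1.6 kcal/mol, from +1.1 kcal/mol to -0.5 kcal/mol.

For this class the count runs over 310 pairs, which draw on 234 reactions: a reaction energy shifts by 0.3 kcal/mol in the median, a difference by 0.3 kcal/mol (sizes only); eight in ten differences change by 0.8 kcal/mol at most; 83 pairs can be ranked at B3LYP-D3(BJ)/def2-SVP, and at ωB97M-V/def2-TZVP the ranking is unchanged in 56, reversed in none and lost, as too close, in 27; this pair is part of that count.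

For one more pair from the class, carry the difference at B3LYP-D3(BJ)/def2-SVP over unchanged; eight times out of ten the difference at ωB97M-V/def2-TZVP lies within 0.8 kcal/mol of that; the ranking is kept in 56 of 83 ranked pairs; in this class one reaction energy alone shifts no more than a difference changes: 0.3 kcal/mol against 0.3 kcal/mol in the median; what is measured is the change of level, not the error of either level.

This pair's own difference changes by 1.6 kcal/mol between the two settings, outside the rule's 0.8 kcal/mol; the ethoxy member lies lower at B3LYP-D3(BJ)/def2-SVP, while at ωB97M-V/def2-TZVP no lower member can be named.

How often such an estimate holds was counted on some computed cases of the class; for further cases it may hold less often.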